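Exam question: for the step `C[Si](C)(C)O[Si:3]C.CC[SiH3:8]>>CC[SiH2:8][Si@H:3](C)O[Si](C)(C)C`, trace the path from the reactant end to the product end, and state how high the barrier stands and where the transition state lies.

Answer: begin with the drawn structures. In the first reactant, Si3 carries two groups: a methyl group and an oxygen, and that oxygen leads on to a second silicon with three methyl groups. In the second reactant, Si8 carries an ethyl group and three hydrogens, one of which is H8. In the drawn product, Si3 carries four groups: the methyl group, the oxygen, the former H8 and Si8. Si8 keeps its ethyl group and two hydrogens there, and the oxygen keeps its second silicon. Comparing the two sides, the Si3-Si8 bond forms, the Si3-H8 bond forms, and the Si8-H8 bond breaks. Two bonds form and one breaks, all of them among Si3, Si8 and H8.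

As drawn, from left to right, this step is an insertion of a silylene into the Si-H bond of a hydrosilane. The silylene in this step bears a group bonded through oxygen on its silicon.

What the structures leave open is where the energy and the bonds stand along the path. The setting, unless another is named: electronic energy, B3LYP-D3(BJ)/def2-SVP, the gas phase, with a barrier measured from the complex of the two partners. By bond order is meant the Wiberg bond order in the IAO basis.

Where does the transition state lie? The transition state is reached at 69% of the stretch of the path in which the bonds change. What do the bonds among Si3, Si8 and H8 look like at that point? Once 69% of the stretch of the path in which the bonds change lies behind, the electronic energy at B3LYP-D3(BJ)/def2-SVP in the gas phase has come to 11.4 kcal/mol above the complex of the two partners; Si3-Si8 measures 2.42 Å (bond order 0.63), Si3-H8 measures 1.77 Å (0.50), Si8-H8 measures 1.70 Å (0.43).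

How high is the barrier? The calculation finds a barrier that comes to 11.4 kcal/mol above the complex of the two partners, in electronic energy at B3LYP-D3(BJ)/def2-SVP in the gas phase. Beside it stands a barrier that comes to 9.4 kcal/mol above the complex of the two partners, in electronic energy at ωB97M-V/def2-TZVP//B3LYP-D3(BJ)/def2-SVP in the gas phase.

How far have the three bond changes come at the transition state? Judged by how far the bond changes have come at the transition state, 57% on average (under 40% early, over 60% late), the transition state is central; the per cent of the stretch says where it lies on the way, which is another measure. Along the path the bonds change in one stage.

The atom to watch next is H8. Where do Si8-H8, Si3-H8 and Si3-Si8 stand at a point close to the end of the stretch? Once 98% of the stretch of the path in which the bonds change lies behind, the electronic energy at B3LYP-D3(BJ)/def2-SVP in the gas phase has come to 0.6 kcal/mol below the complex of the two partners; Si3-Si8 measures 2.32 Å (bond order 0.91), Si3-H8 measures 1.57 Å (0.81), Si8-H8 measures 2.24 Å (0.07).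

From the point at 98% of that stretch the energy has 37.0 kcal/mol yet to fall to the minimum at the product end of the path. The step comes out with a -37.6 kcal/mol reaction energy between the minima at the two ends of the path, in electronic energy at B3LYP-D3(BJ)/def2-SVP in the gas phase.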